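`CC(C)(C)OC(=O)[C:4]([CH2:1][O:2][CH:7]=[CH2:9])=[CH2:6]`

Six atoms make up the ring in which the bonds change: C1, O2, C7, C9, C6 and C4. In the reactant `CC(C)(C)OC(=O)[C:4]([CH2:1][O:2][CH:7]=[CH2:9])=[CH2:6]` they stand as an open chain, with the methylene carbons C9 and C6 at its two ends. A third methylene carbon, C1, links O2 to C4, and C4 also carries the ester group, whose tert-butyl part stays outside the ring.

What exactly has to happen to this chain? The reaction as drawn lays it out: `CC(C)(C)OC(=O)[C:4]([CH2:1][O:2][CH:7]=[CH2:9])=[CH2:6]>>CC(C)(C)OC(=O)[C:4](=[CH2:1])[CH2:6][CH2:9][CH:7]=[O:2]`. One bond is made and one is broken: C9-C6 forms and joins the two ends of the chain, and O2-C1 breaks and opens the chain again elsewhere. The double bonds move as well. C9-C7 drops to a single bond, C4-C6 drops to a single bond, C7-O2 rises to a double bond and C1-C4 rises to a double bond. The product `[CH2:1]=[C:4]([CH2:6][CH2:9][CH:7]=[O:2])C(=O)OC(C)(C)C` has C7 as the carbon of an aldehyde, C9 and C6 as a two-carbon link from there to C4, and C1 as the methylene end of the double bond at C4.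

Where, then, is the fork? It lies in no bond at all. Both paths start from this reactant, make and break these same bonds and end in this product. They differ by name, chair and boat: at the saddle point the six atoms lie roughly as in the chair form of cyclohexane on the one path, and roughly as in its boat form on the other. The drawing of the reaction carries neither word, and it settles nothing on energy.

A sceptic therefore has a short list of things to find out. Where on each path does the saddle point stand? How far have the bonds come there? How high is each saddle point, and how wide is the gap between the two? Do the two paths end apart?

The ring's bonds come up for inspection here, and they need a measure: bond orders are Wiberg bond orders in the IAO basis, at B3LYP-D3(BJ)/def2-SVP. Take the position along the path to begin with: the transition state is central in both paths. Do the two paths differ in how far the bonds have come at that point? The two paths are about the same in the mean share of their change in bond order that the two forming and breaking bonds have made, the share of its change in bond order that C9-C6 has made and the share of its change in bond order that O2-C1 has made, all at the transition state.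

Heights come next, and they need a common yardstick: unless the sentence names something else, read every energy as electronic energy at ωB97M-V/def2-TZVP on geometries from B3LYP-D3(BJ)/def2-SVP in the gas phase and every barrier as measured from the reactant at its lowest located minimum. How high, then, is each saddle point? In the calculation, from the chair path to the boat path the barrier in electronic energy above the reactant at its lowest located minimum at ωB97M-V/def2-TZVP//B3LYP-D3(BJ)/def2-SVP in the gas phase goes up by 5.5 kcal/mol, from 29.6 kcal/mol to 35.1 kcal/mol.

What verdict stands on the two shapes? The chair path is favoured over the boat path, of the paths computed.

That leaves the question of what else sets the two transition states apart. One further measure is on hand for each of them, the synchronicity. The synchronicity at the boat transition state, 0.84, is smaller than that at the chair transition state, 0.90.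

The end of each path is the next thing to check, with the product in view once again. Do the two paths end apart? The reaction energy in electronic energy between the reactant and the product, each at its lowest located minimum at ωB97M-V/def2-TZVP//B3LYP-D3(BJ)/def2-SVP in the gas phase on the chair path, -18.1 kcal/mol, and that on the boat path, -18.1 kcal/mol, are about the same.

One check is left, and a sceptic will want it: the heights on the method that supplied the geometries. How do the two saddle points stand there? The barrier in electronic energy above the reactant at its lowest located minimum at B3LYP-D3(BJ)/def2-SVP in the gas phase on the boat path, 30.5 kcal/mol, is higher than that on the chair path, 26.0 kcal/mol.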